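What sits on the reacting atoms of `O=[C:3]1[CH2:2][CH:6]=[C:5](c2cccc(F)c2)[CH2:4][O:8]1>>O=[C:3]=[O:8].Fc1cccc([C:5]([CH:6]=[CH2:2])=[CH2:4])c1`? C3 carries a carbonyl oxygen and is bonded to the ring oxygen O8, so the two belong to an ester group closed into a ring. C5 carries the aryl group, a phenyl ring with a fluorine meta to the point of attachment. C5 is doubly bonded to C6, and C6 bears one hydrogen. C2 and C4 are both methylene carbons: C2 stands between C3 and C6, and C4 stands between C5 and O8. Now count round with me: C3, C2, C6, C5, C4, O8, and you are back at C3, so the ring as drawn has six atoms.

What comes out of it? On the right you find `O=[C:3]=[O:8]`, carbon dioxide, and `C=CC(=C)c1cccc(F)c1`, the diene. Nothing comes in from outside: you can place every atom of the reactant in one of these two products, so one molecule falls apart into two. The carbon dioxide is made of C3, its carbonyl oxygen and O8.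

Which bonds have to go? C2-C3 breaks and C4-O8 breaks: two bonds, both in the ring. And what becomes of the atoms left at the broken ends? C2-C6 rises to a double bond, and C5-C4 rises to a double bond. O8-C3 rises to a double bond as well, and with the carbonyl oxygen on C3 that gives you carbon dioxide. C6-C5 drops to a single bond, and it is now the link between the two double bonds of the diene. C2 and C4 are the diene's two methylene ends, and C5 still bears the aryl group.

How high is the barrier to all of this?

Each number in a solvent rests on single points at the gas-phase geometries, in electronic energy at B3LYP-D3(BJ)/def2-SVP, and is set against the gas phase; the barrier is counted from the minimum at the reactant end of the path; up to 0.5 kcal/mol counts as about the same. For this step the calculation gives a barrier of 41.2 kcal/mol in the gas phase. The conductor-like model lowers the barrier by 1.6 kcal/mol in acetonitrile and lowers it by 0.8 kcal/mol in toluene. SMD lowers the barrier by 1.1 kcal/mol in acetonitrile and lowers it by 0.3 kcal/mol in toluene: the second counts as about the same as in the gas phase. The conductor-like model and SMD lie within 0.5 kcal/mol of each other in the barrier, for each solvent. The bond from C5 to the aryl group stands in reactant and diene alike. The charges are IAO charges. The labelled atoms are the ring atoms of the reactant as drawn, C2, C3, C4, C5, C6 and O8: at them C2-C3 and C4-O8 break, C2-C6, C5-C4 and O8-C3 each rise to a double bond, and C6-C5 drops to a single bond. Signs aside, the labelled atoms bear about as much charge at the transition state as at the reactant end of the path. In every 100 steps computed alike whose labelled atoms bear about as much charge, signs aside, at the transition state, acetonitrile in the conductor-like model lowers the barrier in 51, raises it in 16 and leaves it about the same in 33: this step belongs to the 51 with the lower barrier; in SMD acetonitrile lowers this step's barrier.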